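Student: When a paper quotes one barrier for the splitting of this cyclobutanone, how high is it at each level used?

Start with the bonds. In `C[C@@H:1]1[C:6](=O)[C@H:9](C)[CH2:8]1` two ring bonds have to go: C9-C6 breaks, and C1-C8 breaks. The other two ring bonds stay, and each changes its character: C9-C8 rises to a double bond, and C1-C6 rises to a double bond. Read the labels carefully. C6 is the carbonyl carbon, C1 and C9 are the two ring carbons that each bear a methyl group, and C8 is the methylene carbon opposite the carbonyl group. Cutting the ring this way leaves C9 and C8 in one fragment, `C=CC`, while C1 and C6 keep the oxygen and leave as `CC=C=O`. The whole step is `C[C@@H:1]1[C:6](=O)[C@H:9](C)[CH2:8]1>>C[CH:9]=[CH2:8].C[CH:1]=[C:6]=O`. At the saddle point the reacting atoms C1, C6, C9 and C8 form a ring of four atoms.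

Now to what you asked. The saddle point and the minima on both sides of it were optimised at B3LYP-D3(BJ)/def2-SVP; the other levels evaluate the energy on those same structures. What does each level make of the climb? What does each make of the energy difference between the two ends of the path? And by what amount does the barrier move against the level of the geometry?

One convention before any energy appears: energies are given in electronic energy at B3LYP-D3(BJ)/def2-SVP in the gas phase, unless something else is named, and a barrier is counted from the minimum at the reactant end of the path.

For the climb, the calculation finds that with the saddle point and the minima on both sides kept as optimised at B3LYP-D3(BJ)/def2-SVP, the barrier in electronic energy above the minimum at the reactant end of the path in the gas phase comes to 52.1 kcal/mol at M06-2X/def2-TZVP, 54.8 kcal/mol at ωB97M-V/def2-TZVP and 50.1 kcal/mol at B3LYP-D3(BJ)/def2-SVP.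

The reaction energies come next. At the geometry's own level the calculation gives a reaction energy of 26.6 kcal/mol in electronic energy between the minima at the two ends of the path at B3LYP-D3(BJ)/def2-SVP in the gas phase. On the same structures it gives a reaction energy of 24.8 kcal/mol in electronic energy between the minima at the two ends of the path at M06-2X/def2-TZVP//B3LYP-D3(BJ)/def2-SVP in the gas phase. The third level gives a reaction energy of 27.3 kcal/mol in electronic energy between the minima at the two ends of the path at ωB97M-V/def2-TZVP//B3LYP-D3(BJ)/def2-SVP in the gas phase.

That leaves the shifts of the barrier, taken in the same order of levels. According to the calculation, going from B3LYP-D3(BJ)/def2-SVP to M06-2X/def2-TZVP//B3LYP-D3(BJ)/def2-SVP, in electronic energy in the gas phase, raises the barrier, counted from the minimum at the reactant end of the path, by 2.0 kcal/mol. Likewise, going from B3LYP-D3(BJ)/def2-SVP to ωB97M-V/def2-TZVP//B3LYP-D3(BJ)/def2-SVP, in electronic energy in the gas phase, raises the barrier, counted from the minimum at the reactant end of the path, by 4.7 kcal/mol.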